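`N[C@@H:4]([CH:3]=O)[CH2:1]O`

Question: what does replacing the methyl group on C4 by an amino group do to the barrier of this fragmentation and to its transition state?

Start from the structures as drawn. The amino member is `N[C@@H:4]([CH:3]=O)[CH2:1]O` and the methyl member is `C[C@@H:4]([CH:3]=O)[CH2:1]O`. In each, C4 carries the varied group, the aldehyde carbon C3 and the hydroxymethyl carbon C1, which bears H1. The step is `N[C@@H:4]([CH:3]=O)[CH2:1]O>>N/[CH:4]=[CH:1]/O.O=[CH2:3]`. C3-H1 forms, C1-H1 breaks and C4-C3 breaks, while C4-C1 rises to a double bond. The products are an enol and `[CH2:3]=O`. The reacting atoms C1, C4, C3 and H1 form a ring of four atoms at the transition state. The varied group thus sits directly on a reacting atom, the one that gives up its bond to C3.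

From the structures alone, the forecaster reasoned that H1 would travel with the character of a hydride toward the aldehyde carbon. It reasoned that C1 would then be short of electrons and that C4 would develop a p orbital next to it. A lone pair on the amino nitrogen should feed into that orbital, whereas a methyl group was expected to offer only weak donation. The forecaster thought that contacts of the amino group with the oxygen atoms might steady the reactant and take back part of the advantage. It expected the amino member to have the lower barrier.

For the energies, the level is ωB97M-V/def2-TZVP//B3LYP-D3(BJ)/def2-SVP in the gas phase and the energies are given in electronic energy, unless something else is named; a barrier is counted from the minimum at the reactant end of the path. On the order of the two barriers, the blind forecast that the amino member would have the lower barrier holds: the barrier in electronic energy above the minimum at the reactant end of the path at ωB97M-V/def2-TZVP//B3LYP-D3(BJ)/def2-SVP in the gas phase for the amino member, 68.2 kcal/mol, is lower than that for the methyl member, 69.6 kcal/mol. The barrier in electronic energy above the minimum at the reactant end of the path at ωB97M-V/def2-TZVP//B3LYP-D3(BJ)/def2-SVP in the gas phase of the amino member lies 1.4 kcal/mol below that of the methyl member. As to the size of that gap, the blind forecast of 4.0 kcal/mol for the gap by which the amino member would lie below the other, both barriers taken in electronic energy above the minimum at the reactant end of the path at ωB97M-V/def2-TZVP//B3LYP-D3(BJ)/def2-SVP in the gas phase, came out 2.6 kcal/mol too large.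

Now the transition states, bond by bond. The group stands on C4. The bond to ask about next is C4-C3. Here by bond order is meant the Wiberg bond order in the IAO basis, at B3LYP-D3(BJ)/def2-SVP. In the calculation, at the transition state of the amino member, C3-H1 is further along than C4-C3, and at the transition state of the amino member, C4-C3 is less advanced than C1-H1. For the other substituent, at the transition state of the methyl member, C4-C3 is less advanced than C3-H1, and at the transition state of the methyl member, C4-C3 is less advanced than C1-H1.

Next come the two bonds to H1. The optimised saddle point of the amino member shows that C3-H1 at the transition state of the amino member, 1.25 Å, is shorter than C1-H1, 1.70 Å. With methyl in place, C1-H1 at the transition state of the methyl member, 1.73 Å, is longer than C3-H1, 1.24 Å. Set side by side, the two members are about the same in the C3-H1 distance, the C4-C3 distance, the share of its change in bond order that C3-H1 has made, the share of its change in bond order that C1-H1 has made and the share of its change in bond order that C4-C3 has made, all at the transition state. On the position along the path, the transition state is central in both members.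

Where the step ends is the remaining point: the reaction energy in electronic energy between the minima at the two ends of the path at ωB97M-V/def2-TZVP//B3LYP-D3(BJ)/def2-SVP in the gas phase for the methyl member, 24.1 kcal/mol, and that for the amino member, 24.4 kcal/mol, are about the same.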